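What changes in this ketene and alkyne reaction when the ethyl group on the alkyne is replaced by a 2-furyl group?

Let us go slowly and begin with what is drawn. The 2-furyl member is `C[C:9](C)=[C:1]=O.C[C:2]#[C:8]c1ccco1>>C[C:9]1(C)[C:1](=O)[C:2](C)=[C:8]1c1ccco1`, and the ethyl member is `C[C:9](C)=[C:1]=O.CC[C:8]#[C:2]C>>CC[C:8]1=[C:2](C)[C:1](=O)[C:9]1(C)C`. Both start from the ketene `C[C:9](C)=[C:1]=O`, with two methyl groups on C9 and oxygen on C1. On the alkyne, C2 bears a methyl group and C8 bears the group that varies. Two bonds form, C9-C8 and C1-C2. The change stands directly on C8, an atom that takes a new bond.

Here is what one would expect from the structures. The forecaster reasoned that C1-C2 would form ahead of C9-C8 and that positive charge would gather on C8. It expected the alkyne to act as the nucleophile toward C1. The forecaster thought an ethyl group would ease that charge only weakly. It reasoned that a 2-furyl group would feed electron density from its ring oxygen into C8. It also expected the ring to make the alkyne a better nucleophile. The forecaster expected the 2-furyl member to have the lower barrier and guessed the size of the gap as well.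

Barriers are counted from the complex of the two partners; unless something else is named they are given in electronic energy, in the gas phase, at ωB97M-V/def2-TZVP//B3LYP-D3(BJ)/def2-SVP. On the direction of the effect, the blind forecast that the 2-furyl member would have the lower barrier holds: the barrier in electronic energy above the complex of the two partners at ωB97M-V/def2-TZVP//B3LYP-D3(BJ)/def2-SVP in the gas phase for the 2-furyl member, 25.0 kcal/mol, is lower than that for the ethyl member, 27.4 kcal/mol. The blind forecast of 6.0 kcal/mol for the gap by which the 2-furyl member would lie below the other, both barriers taken in electronic energy above the complex of the two partners at ωB97M-V/def2-TZVP//B3LYP-D3(BJ)/def2-SVP in the gas phase, came out 3.6 kcal/mol too large. In the calculation, the barrier in electronic energy above the complex of the two partners at ωB97M-V/def2-TZVP//B3LYP-D3(BJ)/def2-SVP in the gas phase of the ethyl member lies 2.4 kcal/mol above that of the 2-furyl member.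

Now look at each transition state in turn. Bond orders are Wiberg bond orders in the IAO basis and charges are IAO charges, at B3LYP-D3(BJ)/def2-SVP. The bond to ask about at C8 is C9-C8. The share of its change in bond order that C9-C8 has made at the transition state of the ethyl member, 19%, is larger than that at the transition state of the 2-furyl member, 8%. At the other end of the alkyne, C1-C2 forms. For that bond, the share of its change in bond order that C1-C2 has made at the transition state of the ethyl member, 61%, is larger than that at the transition state of the 2-furyl member, 44%. Comparing the two bonds inside each member, C1-C2 is further along than C9-C8 at the transition state of the 2-furyl member, and at the transition state of the ethyl member, C1-C2 is further along than C9-C8. The transition state is early in both members.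

Charges on the reacting atoms come next, beginning at C8. The charge on C8 at the transition state of the ethyl member, 0.07 e, is more positive than that at the transition state of the 2-furyl member, 0.00 e. Next along the alkyne, the charge on C2 at the transition state of the ethyl member, -0.01 e, is more negative than that at the transition state of the 2-furyl member, 0.02 e. On the ketene side, the charge on C9 at the transition state of the 2-furyl member, -0.12 e, is more negative than that at the transition state of the ethyl member, -0.09 e, and the charge on C1 at the transition state of the 2-furyl member, 0.31 e, and that at the transition state of the ethyl member, 0.30 e, are about the same.

The step ends at the products `CC1=C(c2ccco2)C(C)(C)C1=O` and `CCC1=C(C)C(=O)C1(C)C`. For that end of the path, the reaction energy in electronic energy between the minima at the two ends of the path at ωB97M-V/def2-TZVP//B3LYP-D3(BJ)/def2-SVP in the gas phase for the ethyl member, -40.5 kcal/mol, is higher than that for the 2-furyl member, -44.0 kcal/mol.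

Does the share of change made by C9-C8 go along with the barrier here?

In this pair the lower barrier in electronic energy above the complex of the two partners at ωB97M-V/def2-TZVP//B3LYP-D3(BJ)/def2-SVP in the gas phase goes with the smaller share of its change in bond order that C9-C8 has made at the transition state.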